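`C[C@:1]1(c2ccncc2)[CH2:3][O:6][C:5]1=O>>C[C:1](c1ccncc1)=[C:5]=O.[CH2:3]=[O:6]`

`C[C@@:1]1(c2ccoc2)[CH2:3][O:6][C:5]1=O>>C[C:1](c1ccoc1)=[C:5]=O.[CH2:3]=[O:6]`

The pair shown is made of two reactions of a single class: from left to right as drawn, a [2+2] cycloreversion of a beta-lactone to a ketene and a carbonyl compound each time.

The single change between the two structures: a 4-pyridyl ring on C1 in the 4-pyridyl member, a 3-furyl ring on C1 in the 3-furyl member. Left-hand side, both members: one beta-lactone, a four-membered ring of C1, C3, O6 and C5. C3 is a methylene carbon, C5 a carbonyl carbon, and C1 a quaternary carbon carrying a methyl group and the varied ring. Right-hand side, both members: two separate molecules, a ketene holding C1 and C5, and formaldehyde holding C3 and O6. The bond changes are the same in both members. C1-C3 breaks. O6-C5 breaks. C1-C5 rises to a double bond, and C3-O6 rises to a double bond. Where the varied group stands: directly on C1, an atom whose bonds change, on both sides of the arrow. At left that is the ring carbon bonded to C3 and C5; at right it is the ketene carbon bonded to C5. The pyridine ring is attached through its carbon opposite the nitrogen, the furan ring through a carbon not adjacent to its oxygen. Formaldehyde carries no varied group.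

Lower means further towards the negative; at 1.0 kcal/mol or less apart, two reaction energies are too close to call; only the level changes; the reaction energies stay electronic and in the gas phase; either member's reaction energy is a difference between the separate, relaxed molecules of the two sides: right-hand side less left-hand side; the same structures, those optimised at B3LYP-D3(BJ)/def2-SVP, are used at both levels. The reaction energies at B3LYP-D3(BJ)/def2-SVP are 33.9 kcal/mol (the 4-pyridyl member) and 35.7 kcal/mol (the 3-furyl member); the 4-pyridyl member's reaction energy is the lower of the two, by 1.8 kcal/mol. At B3LYP-D3(BJ)/def2-TZVP the 4-pyridyl member shows a reaction energy of 28.3 kcal/mol, the 3-furyl member one of 30.1 kcal/mol: a difference of 1.8 kcal/mol, and the 4-pyridyl member lies lower. The difference, the 3-furyl member's reaction energy less the 4-pyridyl member's, is itself a reaction energy: that of a formal exchange, the 3-furyl member's reaction run forwards and the 4-pyridyl member's run backwards. From B3LYP-D3(BJ)/def2-SVP to B3LYP-D3(BJ)/def2-TZVP, -5.6 kcal/mol is the shift of the 4-pyridyl member's reaction energy and -5.6 kcal/mol that of the 3-furyl member's: the difference stays at +1.8 kcal/mol, the same to the tenth. Within the class (170 counted pairs from 138 reactions), signs aside, the median is 5.8 kcal/mol for a reaction energy's shift and 0.3 kcal/mol for a difference's change, and 0.8 kcal/mol bounds the change in eight pairs out of ten; a lower member is named at B3LYP-D3(BJ)/def2-SVP in 136 pairs; at B3LYP-D3(BJ)/def2-TZVP that member stays lower in 131, gives way in none, and the call is too close in 5; this pair was itself counted. For one more pair from the class, the difference at B3LYP-D3(BJ)/def2-SVP serves as the estimate at B3LYP-D3(BJ)/def2-TZVP, to within 0.8 kcal/mol eight times out of ten; the lower member stays the lower in 131 of 136 pairs that can be ranked; for a single reaction energy the median shift is 5.8 kcal/mol, two times the difference's 0.3 kcal/mol or more; the 0.8 kcal/mol reflects how the differences scatter, not how accurate either level is. In this pair the difference is the same to the tenth at both settings, within the rule's 0.8 kcal/mol; at B3LYP-D3(BJ)/def2-SVP as at B3LYP-D3(BJ)/def2-TZVP, the lower reaction energy belongs to the 4-pyridyl member.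

How often such an estimate holds was counted on some computed cases of the class; for further cases it may hold less often.

B3LYP-D3(BJ)/def2-TZVP puts the reaction energies too low: on the same geometries ωB97M-V/def2-TZVP gives +36.0 kcal/mol for the 4-pyridyl member and +38.0 kcal/mol for the 3-furyl member.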